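`C(/c1[c:6]([O-:5])c(ncc1COC(=O)C)C)=N\Nc1ncccn1.[CH3:1][Br:2]`

At the saddle point, how much of the new O5-C1 bond stands, and how much of C1-Br2 remains?

The step as drawn is `C(/c1[c:6]([O-:5])c(ncc1COC(=O)C)C)=N\Nc1ncccn1.[CH3:1][Br:2]>>[c:6]1(c(ncc(COC(C)=O)c1/C=N/Nc1ncccn1)C)[O:5][CH3:1].[Br-:2]`. What happens here is a displacement of halide from an alkyl halide by an aryloxide.

Take the left side first. The substrate is built on a pyridine ring, and O5, which carries the formal negative charge, sits on the ring carbon C6. One ring neighbour of C6 bears a methyl group. The other bears the chain with the carbon-nitrogen double bond, which runs out to a pyrimidine ring. The bromomethane offers C1, with three hydrogens and Br2 on it. One bond forms, O5-C1, and one breaks, C1-Br2. On the right, bromide stands alone with the negative charge.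

In the reactant, the bromomethane has C1-Br2 at 1.96 Å at the path's reactant end. How close does O5 stand to C1 at the transition state, and does it line up opposite Br2? The computed structure has O5-C1 measuring 1.99 Å and C1-Br2 at 2.39 Å at the saddle point, with O5-C1-Br2 at 178° at the transition state. The product carries O5-C1 of length 1.45 Å at the product end.

Now for the bonding itself, where GFN2-xTB provided both the charges and the Wiberg bond orders. The computation returns an O5-C1 bond order of 0.33 at the transition state and a C1-Br2 bond order of 0.56. Does the bond between the ring and O5 feel any of this? The same structure has a C6-O5 bond order of 1.31.

Which partner supplies the electrons? The substrate has given up charge at the saddle point, and the bromomethane has taken up charge at the saddle point.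

How high is the climb to this structure? The neural network potential OrbMol v2 produced both energies and geometries. Gas-phase electronic energy is meant, counted from the partners' complex, unless noted. For this step the answer is a barrier of 15.4 kcal/mol. The path started from a single initial conformer. The potential was fitted to ωB97M-V/def2-TZVPD.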